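Ketene notes, the cyanomethyl and methoxymethyl pair.

What stays the same in both reactions: acetylene is the partner, it adds across the carbon-carbon double bond of a ketene, and the product is a four-membered ring holding a ketone and a ring double bond. Drawn for the cyanomethyl member, the step is `N#CC[C:1](CC#N)=[C:5]=O.[CH:9]#[CH:8]>>N#CC[C:1]1(CC#N)[C:5](=O)[CH:9]=[CH:8]1`, and for the methoxymethyl member it is `COC[C:1](COC)=[C:5]=O.[CH:9]#[CH:8]>>COC[C:1]1(COC)[C:5](=O)[CH:9]=[CH:8]1`. Two bonds form, C1-C8 and C5-C9, C1-C5 drops to a single bond, and C8-C9 drops from a triple to a double bond. C5 keeps its oxygen, and C9 and C8 stay joined in the ring.

The one change sits on C1: it carries two cyanomethyl groups in one ketene, `N#CC[C:1](=[C:5]=O)CC#N`, and two methoxymethyl groups in the other, `COC[C:1](=[C:5]=O)COC`. C1 gains a bond in the step. The varied groups stand on that reacting atom itself, each joined through a methylene carbon.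

Open questions: How high is the barrier in each member? At the transition state, how far has C1-C8 come next to C5-C9? What charge do C1 and the acetylene carbons carry there? Where does each reaction end?

Barrier heights now, with one convention throughout: what follows is electronic energy at ωB97M-V/def2-TZVP on geometries from B3LYP-D3(BJ)/def2-SVP in the gas phase wherever nothing else is named, with each barrier counted from the separated molecules. In the calculation, going from the methoxymethyl member to the cyanomethyl member lowers the barrier in electronic energy above the separated molecules at ωB97M-V/def2-TZVP//B3LYP-D3(BJ)/def2-SVP in the gas phase by 7.6 kcal/mol, from 35.2 kcal/mol to 27.6 kcal/mol.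

Next, each member's transition state, with the bookkeeping for it: the bond orders are of Wiberg's kind, in the IAO basis and the charges are IAO charges, at B3LYP-D3(BJ)/def2-SVP. C1-C8 has the carbon bearing the varied groups at one end. Which of the two new bonds has come further in each member? At the transition state of the methoxymethyl member, C1-C8 is less advanced than C5-C9, and at the transition state of the cyanomethyl member, C5-C9 is further along than C1-C8. Side by side, the two members are about the same in the share of its change in bond order that C1-C8 has made, the share of its change in bond order that C5-C9 has made and the charge on C5, all at the transition state.

Now the charges, starting at the carbon with the varied groups. On C1, the charge on C1 at the transition state of the methoxymethyl member, -0.13 e, is more negative than that at the transition state of the cyanomethyl member, -0.09 e. At C8, its new partner, the charge on C8 at the transition state of the methoxymethyl member, -0.08 e, is more negative than that at the transition state of the cyanomethyl member, -0.05 e. The computed structures put -0.13 e on C9 at the transition state of the methoxymethyl member and -0.15 e on C9 at the transition state of the cyanomethyl member.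

Where along the path does the saddle point stand? The transition state is central in both members.

Where does each step end? For the closed ring, the reaction energy in electronic energy between the separate, relaxed molecules of the two sides at ωB97M-V/def2-TZVP//B3LYP-D3(BJ)/def2-SVP in the gas phase for the methoxymethyl member, -40.9 kcal/mol, is higher than that for the cyanomethyl member, -45.5 kcal/mol.

Last item for later: how far does the barrier gap hang on the level? The barrier in electronic energy above the separated molecules at B3LYP-D3(BJ)/def2-SVP in the gas phase for the methoxymethyl member, 27.9 kcal/mol, is higher than that for the cyanomethyl member, 20.5 kcal/mol.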